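The molecule holds a cyclohexane ring and a chlorinated dihydronaphthalene, joined by a chain. `O=C([NH:2][C:5]1([CH2:4][CH2:3][CH2:7][CH2:1][CH2:8]1)[CH2:6]C(=O)OC)/C=C/C1CCc2ccccc2C=1Cl` C5 of the cyclohexane carries both arms: N2, the amide nitrogen that leads through an alkene to the dihydronaphthalene, and C6, a methylene that ends in a methyl ester. No bond forms or breaks along this path. The moving part is the cyclohexane itself, C5-C4-C3-C7-C1-C8. What happens here is a cyclohexane ring passing out of its chair. C6 on C5 is axial and N2 on C5 is equatorial in the starting chair. The path starts from this chair, which need not be the lower one. Energies and structures were produced by a neural network potential named OrbMol v2.

The forecaster began from the ordinary cost of taking an unsubstituted cyclohexane out of its chair and asked what the fully substituted centre C5 changed. The arm at C6 was judged to suffer gauche contacts with the axial hydrogens on C3 and C1, while N2 sat relatively free, and a twist-boat was thought able to put both groups in roughly isoclinal positions and release that strain. The end form was therefore expected to cost a little less than in the parent ring. At the top of the path, a half-chair-like form with several ring bonds eclipsed, C5 in the flattened segment would have eclipsed its heavy substituents against C-H bonds at C4 and C8, so the forecaster kept C5 near the puckered end and put the barrier at about normal or slightly under it. The hydrogen on N2 was taken to reach the ester carbonyl through a contact that depended on the side chains and so survived the motion, and the long conjugated part was left as a remote spectator.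

Here is what the calculation found. The two minima are a chair and a twist-boat. The ring's puckering amplitude is 0.56 Å in the chair, 0.59 Å at the top and 0.76 Å in the twist-boat. Energies are gas-phase electronic energy, counted from the first minimum, if nothing else is said. The computation shows a barrier of 10.3 kcal/mol in electronic energy. The barrier is that of one starting conformer. The guess for the barrier in electronic energy, 10.2 kcal/mol, proved 0.1 kcal/mol too low. The step ends 6.5 kcal/mol above its start in electronic energy. The guess for end minus start in electronic energy, 4.8 kcal/mol, proved 1.7 kcal/mol too low. The thermal treatment gives 10.2 kcal/mol as the free energy of activation at 298 K (Grimme's treatment of low modes). The free energy of the step at 298 K comes to 6.5 kcal/mol. The potential was trained to match ωB97M-V/def2-TZVPD. The path also carries a return barrier of 3.8 kcal/mol in electronic energy. This is the first leg of a ring inversion; the way on to the other chair was not computed.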